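In `N#CC/[CH:6]=[CH:2]/[CH:5]=[CH:7]/CCCC[CH:8]=[CH2:4]>>N#CC[C@@H:6]1[CH2:4][C@H:8]2CCCC[C@@H:7]2[CH:5]=[CH:2]1`, a cyanomethyl group sits on C6, one end of the conjugated pair of double bonds. C7, the other end, carries a chain of four methylene groups that leads to C8. C8 is doubly bonded to C4, a methylene end. Two bonds form, C7-C8 and C6-C4. C7-C5, C2-C6 and C8-C4 each drop to a single bond, and C5-C2 rises to a double bond. The product as drawn holds two fused six-membered rings. As drawn, from left to right, this step is an intramolecular Diels-Alder reaction.

The forecaster reasoned that the cyanomethyl group would do little electronically since it would stand out of conjugation with the diene. The unactivated terminal alkene was expected to give no strong electronic push. The barrier should then rest mainly on the cost of distorting both pi systems and on the price of coiling the tether. The forecaster judged the tether length comfortable, and it expected small penalties from it. It expected a barrier near that of a generic thermal reaction of an unactivated alkene with a substituted diene. The choice of functional and basis set was expected to bring no large correction. The forecaster reasoned that two pi bonds would become two sigma bonds and two rings would form, so the step should release much energy. It expected the lost conjugation of the diene to temper that gain slightly.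

The saddle point in question has a trans ring fusion. The level is ωB97M-V/def2-TZVP//B3LYP-D3(BJ)/def2-SVP in the gas phase and the energies are given in electronic energy, unless something else is named; a barrier is counted from the reactant at its lowest located minimum. For this saddle point the calculation gives a 26.0 kcal/mol barrier in electronic energy above the reactant at its lowest located minimum at ωB97M-V/def2-TZVP//B3LYP-D3(BJ)/def2-SVP in the gas phase. The blind forecast of 22.0 kcal/mol for the barrier in electronic energy above the reactant at its lowest located minimum at ωB97M-V/def2-TZVP//B3LYP-D3(BJ)/def2-SVP in the gas phase came out 4.0 kcal/mol too low.

The first correction to the bare electronic energy is the zero-point term, which brings a 27.2 kcal/mol barrier in electronic energy with zero-point energy above the reactant at its lowest located minimum at ωB97M-V/def2-TZVP//B3LYP-D3(BJ)/def2-SVP in the gas phase. The thermal step to enthalpy yields a 25.6 kcal/mol barrier in enthalpy above the reactant at its lowest located minimum at ωB97M-V/def2-TZVP//B3LYP-D3(BJ)/def2-SVP in the gas phase. The free energy of activation is the free-energy difference between the saddle point and the reactant, the quantity that enters the rate of a step. On that scale the step faces a 31.1 kcal/mol barrier in free energy (harmonic, 1 atm) above the reactant at its lowest located minimum at ωB97M-V/def2-TZVP//B3LYP-D3(BJ)/def2-SVP in the gas phase. Treating the low modes differently yields a 29.7 kcal/mol barrier in free energy (low modes after Grimme, 1 atm) above the reactant at its lowest located minimum at ωB97M-V/def2-TZVP//B3LYP-D3(BJ)/def2-SVP in the gas phase. A change of standard state brings a 29.7 kcal/mol barrier in free energy (low modes after Grimme, 1 M) above the reactant at its lowest located minimum at ωB97M-V/def2-TZVP//B3LYP-D3(BJ)/def2-SVP in the gas phase.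

The same structures can be taken through other functionals and basis sets. On the geometries optimised at B3LYP-D3(BJ)/def2-SVP, the saddle point's and those of the minima on both sides, the barrier in electronic energy above the reactant at its lowest located minimum in the gas phase comes to 20.0 kcal/mol at B3LYP-D3(BJ)/def2-SVP, 20.3 kcal/mol at B3LYP-D3(BJ)/6-31G(d), 25.5 kcal/mol at M06-2X/def2-TZVP, 21.0 kcal/mol at PBE0-D3(BJ)/def2-TZVP and 26.0 kcal/mol at ωB97M-V/def2-TZVP. Going from B3LYP-D3(BJ)/def2-SVP to M06-2X/def2-TZVP//B3LYP-D3(BJ)/def2-SVP, in electronic energy in the gas phase, raises the barrier, counted from the reactant at its lowest located minimum, by 5.5 kcal/mol. Across these levels, the choice of functional and basis set moves this barrier more than the forecaster expected.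

Continuum solvent models come last. Going from the gas phase to the SMD (solvation model based on density) continuum model of toluene at B3LYP-D3(BJ)/def2-SVP, in electronic energy, moves the barrier, counted from the reactant at its lowest located minimum, by 0.7 kcal/mol, which counts as about the same. Going from the gas phase to the SMD (solvation model based on density) continuum model of acetonitrile at B3LYP-D3(BJ)/def2-SVP, in electronic energy, moves the barrier, counted from the reactant at its lowest located minimum, by 0.6 kcal/mol, which counts as about the same.

The step has a reaction energy in electronic energy between the minima at the two ends of the path at ωB97M-V/def2-TZVP//B3LYP-D3(BJ)/def2-SVP in the gas phase that comes to -47.8 kcal/mol. The two sides yield a reaction energy in electronic energy between the separate, relaxed molecules of the two sides at ωB97M-V/def2-TZVP//B3LYP-D3(BJ)/def2-SVP in the gas phase that comes to -44.6 kcal/mol. The blind forecast of -41.0 kcal/mol for the reaction energy in electronic energy between the separate, relaxed molecules of the two sides at ωB97M-V/def2-TZVP//B3LYP-D3(BJ)/def2-SVP in the gas phase came out 3.6 kcal/mol too high.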